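`C[N+:4](=[CH2:8])[N-:1]C(=O)c1ccccc1.[CH:2]#[CH:5]>>C[N:4]1[CH2:8][CH:2]=[CH:5][N:1]1C(=O)c1ccccc1`

`COC(=O)[N-:1][N+:4](C)=[CH2:8].[CH:2]#[CH:5]>>COC(=O)[N:1]1[N:4](C)[CH2:8][CH:2]=[CH:5]1`

The pair shown is made of two reactions of a single class: from left to right as drawn, a 1,3-dipolar cycloaddition of an azomethine imine to an alkyne each time.

One change separates the two drawings: the phenyl member has a phenyl group on the carbonyl carbon, and the methoxy member has a methoxy group there. The rest I can write once for both. The left-hand side holds two molecules. One is the azomethine imine, with N4 positive, carrying a methyl group and double-bonded to the methylene carbon C8, and with N1 negative and carrying the carbonyl group. The other is the alkyne, C2 triple-bonded to C5. The right-hand side holds one neutral molecule with a five-membered ring. Going round, that ring reads N4, C8, C2, C5, N1, then back to N4. New on the right-hand side: C8-C2 and N1-C5. C8-N4 drops to a single bond. C2-C5 is triple on the left-hand side and double on the right-hand side. The formal charges on N1 and N4 are gone. On both sides the changed group stands on the carbonyl carbon, and that carbon is bonded to N1. So the group sits further off: on no atom whose bonds change, and next to none, with the carbonyl carbon between it and N1.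

Right-hand side less left-hand side, taken between the separate, relaxed molecules of the two sides: that is either member's reaction energy; neither kind of energy has structures of its own: structures and harmonic frequencies are those of B3LYP-D3(BJ)/def2-SVP; reaction energies are ranked with their signs, the more negative being the lower, and not ranked at 1.0 kcal/mol or less apart; what is compared throughout is the reaction energy at B3LYP-D3(BJ)/def2-SVP in the gas phase; each free energy is that of ideal gases at 1 atm and 298.15 K; two molecules end as one in both reactions: translation and rotation are given up for vibration, a loss of entropy that the free energy counts and the electronic energy does not.

In electronic energy, -63.0 kcal/mol is computed as the reaction energy of the phenyl member, -69.9 kcal/mol as that of the methoxy member: the methoxy member is lower in reaction energy by 6.9 kcal/mol.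

For the reaction energy in free energy the calculation returns -47.2 kcal/mol for the phenyl member and -54.0 kcal/mol for the methoxy member; the methoxy member's reaction energy is the lower of the two, by 6.8 kcal/mol.

Subtracting the phenyl member's reaction energy from the methoxy member's gives the energy of a formal exchange: the methoxy member's reaction forwards, the phenyl member's backwards.

From electronic energy to free energy, +15.8 kcal/mol is the shift of the phenyl member's reaction energy and +15.9 kcal/mol that of the methoxy member's; the difference between the two changes by 0.1 kcal/mol, from -6.9 kcal/mol to -6.8 kcal/mol.

In this class, where 79 pairs of 92 reactions are counted, the median sizes are 17.6 kcal/mol for the shift of a reaction energy and 0.7 kcal/mol for the change of a difference; in eight pairs out of ten the change stays at 1.1 kcal/mol or less; a lower member can be named in electronic energy in 55 pairs: in free energy the same member is lower in 54, the other in none, and the call is too close in 1; this pair is part of that count.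

On a further pair from this class, take the difference in free energy to be its value in electronic energy: within 1.1 kcal/mol of that value eight times out of ten; the ranking is kept in 54 of 55 ranked pairs; one reaction energy alone shifts by 17.6 kcal/mol in the median, at least double the 0.7 kcal/mol of a difference; the accuracy of the harmonic treatment is not what these counts test.

For this pair the rule is off by 0.1 kcal/mol, a miss within the 1.1 kcal/mol that covers eight pairs in ten; the methoxy member stays the lower member, in electronic energy and in free energy.

How often such an estimate holds was counted on some computed cases of the class; for further cases it may hold less often.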